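How much does the barrier of this step depend on the level of theory, `O=[C:6]=[C:2](F)F.CC(C)OC[C:3]#[CH:8]>>CC(C)OC[C:3]1=[CH:8][C:2](F)(F)[C:6]1=O`?

Let us start with the bonds. C2-C8 and C6-C3 have to be made, and no bond comes apart entirely. C2-C6, the carbon-carbon double bond of the ketene, drops to a single bond. C3-C8, the triple bond of the alkyne, drops to a double bond. In the product, C2, C6, C3 and C8 make up a four-membered ring: C2 carries the two fluorines, C6 the carbonyl oxygen, C3 the side chain with the ether oxygen, and C8 its hydrogen. As drawn, from left to right, this step is a [2+2] cycloaddition of a ketene with an alkyne to a cyclobutenone.

The saddle point between these two sides and the minima on both sides of it were optimised at B3LYP-D3(BJ)/def2-SVP. Every other level here is a single point on those structures. Two questions are open. What does going to each of the other levels do to the barrier? And how high is the barrier at each of them?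

Unless the sentence names something else, read every energy as electronic energy at B3LYP-D3(BJ)/def2-SVP in the gas phase and every barrier as measured from the separated molecules.

Take the levels that keep the basis set first. In electronic energy in the gas phase, the change from B3LYP-D3(BJ)/def2-SVP to B3LYP/def2-SVP//B3LYP-D3(BJ)/def2-SVP raises the barrier, counted from the separated molecules, by 5.8 kcal/mol. For the other functional on that basis set, in electronic energy in the gas phase, the change from B3LYP-D3(BJ)/def2-SVP to ωB97X-D/def2-SVP//B3LYP-D3(BJ)/def2-SVP raises the barrier, counted from the separated molecules, by 3.5 kcal/mol. With functional and basis set both exchanged, in electronic energy in the gas phase, the change from B3LYP-D3(BJ)/def2-SVP to M06-2X/def2-TZVP//B3LYP-D3(BJ)/def2-SVP raises the barrier, counted from the separated molecules, by 4.3 kcal/mol. The last level exchanges the basis set alone: in electronic energy in the gas phase, the change from B3LYP-D3(BJ)/def2-SVP to B3LYP-D3(BJ)/6-31G(d)//B3LYP-D3(BJ)/def2-SVP lowers the barrier, counted from the separated molecules, by 1.9 kcal/mol.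

Now the heights themselves, in the same sequence. Begin with the optimised structures themselves: the step has a barrier that comes to 2.6 kcal/mol above the separated molecules, in electronic energy at B3LYP-D3(BJ)/def2-SVP in the gas phase. The first single point assigns it a barrier that comes to 8.4 kcal/mol above the separated molecules, in electronic energy at B3LYP/def2-SVP//B3LYP-D3(BJ)/def2-SVP in the gas phase. On the second, the step carries a barrier that comes to 6.1 kcal/mol above the separated molecules, in electronic energy at ωB97X-D/def2-SVP//B3LYP-D3(BJ)/def2-SVP in the gas phase. The third shows a barrier that comes to 6.9 kcal/mol above the separated molecules, in electronic energy at M06-2X/def2-TZVP//B3LYP-D3(BJ)/def2-SVP in the gas phase. The fourth comes with two numbers: the step has a barrier that comes to 0.7 kcal/mol above the separated molecules, in electronic energy at B3LYP-D3(BJ)/6-31G(d)//B3LYP-D3(BJ)/def2-SVP in the gas phase and a barrier that comes to 7.7 kcal/mol above the complex of the two partners, in electronic energy at B3LYP-D3(BJ)/6-31G(d)//B3LYP-D3(BJ)/def2-SVP in the gas phase. One caution: in a basis of this size each partner borrows the other's basis functions once the two are close, which lowers the complex and the transition state by a few kcal/mol against the separated molecules (basis-set superposition).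

What about the reaction energies, taken in the same sequence? The optimised structures give the step a -74.4 kcal/mol reaction energy between the separate, relaxed molecules of the two sides, in electronic energy at B3LYP-D3(BJ)/def2-SVP in the gas phase. The first single point assigns it a -69.8 kcal/mol reaction energy between the separate, relaxed molecules of the two sides, in electronic energy at B3LYP/def2-SVP//B3LYP-D3(BJ)/def2-SVP in the gas phase. On the second, the step carries a -80.4 kcal/mol reaction energy between the separate, relaxed molecules of the two sides, in electronic energy at ωB97X-D/def2-SVP//B3LYP-D3(BJ)/def2-SVP in the gas phase. The third shows a -70.7 kcal/mol reaction energy between the separate, relaxed molecules of the two sides, in electronic energy at M06-2X/def2-TZVP//B3LYP-D3(BJ)/def2-SVP in the gas phase. The fourth comes with a -76.7 kcal/mol reaction energy between the separate, relaxed molecules of the two sides, in electronic energy at B3LYP-D3(BJ)/6-31G(d)//B3LYP-D3(BJ)/def2-SVP in the gas phase.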